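`N#C[c:5]1[cH:2][cH:1]o[cH:7]1.CC(=O)/[CH:6]=[CH:4]/Cl`

Two new bonds have to be made here: C1-C6 forms and C7-C4 forms. Nothing is broken outright. The furan `N#C[c:5]1[cH:2][cH:1]o[cH:7]1` brings C1 and C7, the two ring carbons next to its oxygen, and it carries a cyano group on C5. The enone `CC(=O)/[CH:6]=[CH:4]/Cl` brings C6, which bears the acetyl group, and C4, which bears the chlorine.

The remaining changes can be read from the drawing. C1-C2 drops to a single bond, C5-C7 drops to a single bond, and C6-C4 drops to a single bond. C2-C5 rises to a double bond. The product `CC(=O)[C@H:6]1[C@H:1]2O[C@H:7]([C:5](C#N)=[CH:2]2)[C@@H:4]1Cl` is an oxygen-bridged bicycle that keeps the cyano group on C5 of its one remaining alkene. At the transition state the reacting atoms form a ring of six atoms, and the calculation has it as exo, with the enone s-cis.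

As somebody who wants to make this compound, I ask one thing of the calculation: how high is the barrier? A second question comes right behind it. When a paper quotes one figure for this saddle point, which method stands behind the figure, and how does the figure move when the method is changed while the geometry is kept?

A convention is needed to begin with: energies are given in electronic energy at ωB97M-V/def2-TZVP//B3LYP-D3(BJ)/def2-SVP in the gas phase, unless something else is named, and a barrier is counted from the separated molecules. For this cycloaddition the computation returns a barrier in electronic energy above the separated molecules at ωB97M-V/def2-TZVP//B3LYP-D3(BJ)/def2-SVP in the gas phase that comes to 21.9 kcal/mol.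

Now the same structures with other methods. Set side by side, the barrier in electronic energy above the separated molecules in the gas phase, always with the saddle point and the minima on both sides as optimised at B3LYP-D3(BJ)/def2-SVP, comes to 17.2 kcal/mol at B3LYP-D3(BJ)/def2-SVP, 21.8 kcal/mol at ωB97X-D/6-311+G(d,p), 24.5 kcal/mol at ωB97X-D/def2-TZVP and 21.9 kcal/mol at ωB97M-V/def2-TZVP. Each of these can be held against the method that supplied the geometry. For one of the two, in electronic energy in the gas phase, the change from B3LYP-D3(BJ)/def2-SVP to ωB97X-D/6-311+G(d,p)//B3LYP-D3(BJ)/def2-SVP raises the barrier, counted from the separated molecules, by 4.6 kcal/mol. For the other, in electronic energy in the gas phase, the change from B3LYP-D3(BJ)/def2-SVP to ωB97X-D/def2-TZVP//B3LYP-D3(BJ)/def2-SVP raises the barrier, counted from the separated molecules, by 7.3 kcal/mol.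

What happens to the figure when the molecules are no longer alone? Going from the gas phase to a conductor-like polarizable continuum model of acetonitrile at B3LYP-D3(BJ)/def2-SVP, in electronic energy, lowers the barrier, counted from the separated molecules, by 1.4 kcal/mol. Next, going from the gas phase to the SMD (solvation model based on density) continuum model of acetonitrile at B3LYP-D3(BJ)/def2-SVP, in electronic energy, lowers the barrier, counted from the separated molecules, by 2.0 kcal/mol. Then, going from the gas phase to a conductor-like polarizable continuum model of toluene at B3LYP-D3(BJ)/def2-SVP, in electronic energy, moves the barrier, counted from the separated molecules, by 0.7 kcal/mol, which counts as about the same. Finally, going from the gas phase to the SMD (solvation model based on density) continuum model of toluene at B3LYP-D3(BJ)/def2-SVP, in electronic energy, moves the barrier, counted from the separated molecules, by 0.3 kcal/mol, which counts as about the same.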